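`Cl[c:4]1o[cH:9][cH:5][cH:6]1.CNC(=O)[CH:2]=[CH2:8]`

Let us draw the ring of six reacting atoms on the board: C4, C6, C5 and C9 from the chlorofuran `Clc1ccco1`, C8 and C2 from the acrylamide `C=CC(=O)NC`. With labels the whole step is `Cl[c:4]1o[cH:9][cH:5][cH:6]1.CNC(=O)[CH:2]=[CH2:8]>>CNC(=O)[C@@H:2]1[C@@:4]2(Cl)O[C@H:9]([CH:5]=[CH:6]2)[CH2:8]1`. C4 carries the chlorine, C2 carries the amide group, and C8 is the methylene end. Two bonds form: C4-C2 is a new bond, and C9-C8 is a new bond. Within the furan, C4-C6 drops to a single bond, C5-C9 drops to a single bond, and C6-C5 rises to a double bond. In the alkene, C2-C8 drops to a single bond. The oxygen stays joined to C4 and C9, so in `CNC(=O)[C@H]1C[C@H]2C=C[C@]1(Cl)O2` it becomes a bridge across the new carbocycle. The transition state we have is the endo one, with the acrylamide s-cis.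

Now we ask what everybody asks: how high is the barrier? And at once a second question comes up: counted from where, and with which method?

We fix a convention before any energy goes on the board: the level is ωB97M-V/def2-TZVP//B3LYP-D3(BJ)/def2-SVP in the gas phase and the energies are given in electronic energy, unless something else is named; a barrier is counted from the separated molecules. Under that convention the saddle point stands at a barrier of 16.3 kcal/mol in electronic energy above the separated molecules at ωB97M-V/def2-TZVP//B3LYP-D3(BJ)/def2-SVP in the gas phase.

The two partners can also meet in a complex ahead of the saddle point, and that complex is a starting point of its own. What does the climb look like from there? From that zero we get a barrier of 22.2 kcal/mol in electronic energy above the complex of the two partners at ωB97M-V/def2-TZVP//B3LYP-D3(BJ)/def2-SVP in the gas phase. How far apart do the two zeros lie at the level of the geometry? There, counted from the complex of the two partners the barrier in electronic energy at B3LYP-D3(BJ)/def2-SVP in the gas phase is 8.1 kcal/mol higher than counted from the separated molecules. The depth of the complex is no sharp number here: in a double-zeta basis close partners borrow each other's basis functions, and that lowers both the complex and the transition state by a few kcal/mol against the separated molecules.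

Next we keep every geometry as it is and change only the method. What does each one make of the same saddle point? Side by side, with the saddle point and the minima on both sides kept as optimised at B3LYP-D3(BJ)/def2-SVP, the barrier in electronic energy above the separated molecules in the gas phase comes to 12.2 kcal/mol at B3LYP-D3(BJ)/def2-SVP, 11.9 kcal/mol at B3LYP-D3(BJ)/6-31G(d), 16.6 kcal/mol at B3LYP-D3(BJ)/def2-TZVP, 19.0 kcal/mol at ωB97X-D/def2-TZVP and 16.3 kcal/mol at ωB97M-V/def2-TZVP. Against the geometry's own method we can write the shifts one by one. Set against B3LYP-D3(BJ)/def2-SVP, B3LYP-D3(BJ)/6-31G(d)//B3LYP-D3(BJ)/def2-SVP moves the barrier, counted from the separated molecules, by 0.4 kcal/mol, which counts as about the same, both in electronic energy in the gas phase. Set against B3LYP-D3(BJ)/def2-SVP, B3LYP-D3(BJ)/def2-TZVP//B3LYP-D3(BJ)/def2-SVP raises the barrier, counted from the separated molecules, by 4.3 kcal/mol, both in electronic energy in the gas phase. Set against B3LYP-D3(BJ)/def2-SVP, ωB97X-D/def2-TZVP//B3LYP-D3(BJ)/def2-SVP raises the barrier, counted from the separated molecules, by 6.8 kcal/mol, both in electronic energy in the gas phase.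

Finally we wrap the same structures in a continuum, and here we have two solvents in two models each. For toluene, going from the gas phase to a conductor-like polarizable continuum model of toluene at B3LYP-D3(BJ)/def2-SVP, in electronic energy, moves the barrier, counted from the separated molecules, by 0.8 kcal/mol, which counts as about the same. In the other toluene model, going from the gas phase to the SMD (solvation model based on density) continuum model of toluene at B3LYP-D3(BJ)/def2-SVP, in electronic energy, moves the barrier, counted from the separated molecules, by 0.6 kcal/mol, which counts as about the same. Turning to acetonitrile, going from the gas phase to a conductor-like polarizable continuum model of acetonitrile at B3LYP-D3(BJ)/def2-SVP, in electronic energy, raises the barrier, counted from the separated molecules, by 1.5 kcal/mol. And in the remaining model, going from the gas phase to the SMD (solvation model based on density) continuum model of acetonitrile at B3LYP-D3(BJ)/def2-SVP, in electronic energy, moves the barrier, counted from the separated molecules, by 1.0 kcal/mol, which counts as about the same.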